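At the reactant end of the path stand two partners, and the discussion of this case can begin from their drawn structures alone. The reaction as drawn is `O=C1CC[N+:4](=[CH2:3])[N-:7]1.COC(=O)[CH:6]=[CH2:8]>>COC(=O)[C@@H:6]1[CH2:3][N:4]2CCC(=O)[N:7]2[CH2:8]1`. As drawn, from left to right, this step is a 1,3-dipolar cycloaddition of an azomethine imine to an alkene.

The left-hand partner is built on a five-membered ring that holds two adjacent nitrogen atoms and a carbonyl group. Its nitrogen N4 carries a formal positive charge and a double bond to the methylene carbon C3, which stands outside the ring. Its nitrogen N7 carries a formal negative charge and is bonded to N4 and to the carbonyl carbon of the ring. The right-hand partner is an alkene with a methoxycarbonyl group on C6, and C8 is its unsubstituted methylene end. Two bonds form, C3-C6 and N7-C8, and a new ring closes through C3, N4, N7, C8 and C6. In the drawing, C3-N4 drops to a single bond and C6-C8 drops to a single bond. The drawn product has C6 joined to the methylene carbons C3 and C8, and it shows no formal charge on N4 or N7. The transition state of this path is endo, with methoxycarbonyl as the reference group, and s-cis, with the oxygen of that carbonyl group on the same side of its bond to C6 as the double bond C6-C8. The drawing settles the connectivity and leaves the energies open.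

Throughout, charges are IAO charges and bond orders are Wiberg bond orders in the IAO basis. The setting, unless another is named: electronic energy, B3LYP-D3(BJ)/def2-SVP, the gas phase, with a barrier measured from the complex of the two partners.

The atoms to watch are C3 with C6 and N7 with C8. In the calculation, at 25% of the stretch of the path in which the bonds change, the electronic energy at B3LYP-D3(BJ)/def2-SVP in the gas phase is 6.2 kcal/mol above the complex of the two partners, with C3-C6 at 2.53 Å (bond order 0.13), N7-C8 at 2.25 Å (0.22).

Where does the transition state lie? The transition state is reached at 45% of the stretch of the path in which the bonds change.

How high does the path stand there? The calculation gives a 9.3 kcal/mol barrier at B3LYP-D3(BJ)/def2-SVP in the gas phase, in electronic energy, above the complex of the two partners. Beside it stands an 11.6 kcal/mol barrier at ωB97M-V/def2-TZVP//B3LYP-D3(BJ)/def2-SVP in the gas phase, in electronic energy, above the complex of the two partners.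

How far have the forming bonds come at that point? At the transition state the two forming bonds stand, on average, at 37% of their change in bond order; under 40% counts as early and over 60% as late, so it is early; the per cent of the stretch measures something else, the place on the way. The path runs in one stage.

The atoms to look at next are again C3, C6, N7 and C8. Next along the path, at 51% of the stretch of the path in which the bonds change, the electronic energy at B3LYP-D3(BJ)/def2-SVP in the gas phase is 8.9 kcal/mol above the complex of the two partners, with C3-C6 at 2.19 Å (bond order 0.41), N7-C8 at 1.97 Å (0.52).

The path goes on beyond the point at 51% of that stretch: the energy there is still 40.6 kcal/mol above the minimum at the product end of the path. The step has a reaction energy of -31.7 kcal/mol at B3LYP-D3(BJ)/def2-SVP in the gas phase, in electronic energy, between the minima at the two ends of the path.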